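Which bonds have to change in `COC(=O)[C:6]1=[C:8](C=O)[CH2:3][O:1][C:5](=O)[CH2:9]1>>COC(=O)[C:6]([C:8](C=O)=[CH2:3])=[CH2:9].O=[C:5]=[O:1]`? Setting the two sides against each other, two bonds break, C9-C5 and C3-O1, and no bond appears between atoms that were unconnected. The other changes lie in the bonds that remain. C9-C6 rises to a double bond, and C8-C3 rises to a double bond, while C6-C8 drops to a single bond. O1-C5 rises to a double bond, so C5 leaves with both its oxygen atoms. The six-membered ring is gone, and two molecules stand where one stood.

The step drawn here, read from left to right, is a retro-hetero-Diels-Alder loss of carbon dioxide from a 3,6-dihydro-2-pyranone to a diene.

What has to be known before this step can be judged? How high does the saddle point stand above the reactant? And which height is meant, given that one saddle point can carry several correct numbers? Each number needs its label before it can be trusted.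

Unless something else is named, an energy here is an electronic energy at ωB97M-V/def2-TZVP on geometries from B3LYP-D3(BJ)/def2-SVP in the gas phase, and a barrier is counted from the reactant at its lowest located minimum. On that footing the calculation gives the step a barrier in electronic energy above the reactant at its lowest located minimum at ωB97M-V/def2-TZVP//B3LYP-D3(BJ)/def2-SVP in the gas phase that comes to 47.9 kcal/mol.

Is that bare figure the one to quote? The first term to ask about is vibrational. Zero-point energy is the vibrational energy that a molecule retains even in its lowest vibrational state. With this term included, the step has a barrier in electronic energy with zero-point energy above the reactant at its lowest located minimum at ωB97M-V/def2-TZVP//B3LYP-D3(BJ)/def2-SVP in the gas phase that comes to 45.0 kcal/mol. Taken as a shift, going from electronic energy to electronic energy with zero-point energy at B3LYP-D3(BJ)/def2-SVP in the gas phase lowers the barrier, counted from the reactant at its lowest located minimum, by 2.9 kcal/mol.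

What happens when the thermal terms of enthalpy are counted? For enthalpy, the step has a barrier in enthalpy above the reactant at its lowest located minimum at ωB97M-V/def2-TZVP//B3LYP-D3(BJ)/def2-SVP in the gas phase that comes to 45.2 kcal/mol. Taken as a shift, going from electronic energy to enthalpy at B3LYP-D3(BJ)/def2-SVP in the gas phase lowers the barrier, counted from the reactant at its lowest located minimum, by 2.7 kcal/mol.

Free energy comes next, and two choices must be named with it: how the low modes are handled, and which standard state applies. With harmonic modes, the step shows a barrier in free energy (harmonic, 1 atm) above the reactant at its lowest located minimum at ωB97M-V/def2-TZVP//B3LYP-D3(BJ)/def2-SVP in the gas phase that comes to 45.0 kcal/mol. As a shift, going from electronic energy to free energy (harmonic, 1 atm) at B3LYP-D3(BJ)/def2-SVP in the gas phase lowers the barrier, counted from the reactant at its lowest located minimum, by 2.9 kcal/mol.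

Does the treatment of the low modes move this figure? Handled after Grimme, they leave the step with a barrier in free energy (low modes after Grimme, 1 atm) above the reactant at its lowest located minimum at ωB97M-V/def2-TZVP//B3LYP-D3(BJ)/def2-SVP in the gas phase that comes to 45.0 kcal/mol.

Does the standard state move it? With harmonic modes and the other standard state, the step has a barrier in free energy (harmonic, 1 M) above the reactant at its lowest located minimum at ωB97M-V/def2-TZVP//B3LYP-D3(BJ)/def2-SVP in the gas phase that comes to 45.0 kcal/mol. With both choices changed, the step has a barrier in free energy (low modes after Grimme, 1 M) above the reactant at its lowest located minimum at ωB97M-V/def2-TZVP//B3LYP-D3(BJ)/def2-SVP in the gas phase that comes to 45.0 kcal/mol.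

Where does the step lead? The path has a -6.2 kcal/mol reaction energy in electronic energy between the minima at the two ends of the path at ωB97M-V/def2-TZVP//B3LYP-D3(BJ)/def2-SVP in the gas phase. It also has a -6.5 kcal/mol reaction energy in electronic energy between the minima at the two ends of the path at B3LYP-D3(BJ)/def2-SVP in the gas phase.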